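`COC(=O)Oc1ccc[n:4]c1.C[C:6](=[O:1])[O:9][OH:5]`

N4-O5 and H5-O1 have to be made, and O5-H5 and O5-O9 have to be broken, in the reaction `COC(=O)Oc1ccc[n:4]c1.C[C:6](=[O:1])[O:9][OH:5]>>COC(=O)Oc1ccc[n+:4]([O-:5])c1.C[C:6]([OH:1])=[O:9]`. The step drawn here, read from left to right, is an oxidation of a pyridine at nitrogen to its N-oxide by a peracid. The pyridine is `COC(=O)Oc1ccc[n:4]c1`, a six-membered ring of five carbons and N4 that carries a methyl carbonate group. A single ring carbon separates N4 from the ring carbon bearing that group. The carbonate's ring-bound oxygen links the ring to a carbonyl carbon, and this carbon also bears a methoxy group. As drawn, N4 has two ring carbons as neighbours and no hydrogen. The peracid is peroxyacetic acid, `C[C:6](=[O:1])[O:9][OH:5]`. Its C6 bears a methyl group, is double-bonded to O1 and single-bonded to O9. O9 is linked to O5, and O5 carries H5. On the product side stands the pyridine oxide `COC(=O)Oc1ccc[n+:4]([O-:5])c1`, in which N4 has three neighbours and O5 has N4 as its sole neighbour. N4 bears a formal positive charge and O5 a formal negative charge, and the molecule as a whole is neutral. Beside it stands acetic acid, `C[C:6](=[O:9])[OH:1]`. O5 passes from O9 to N4, and H5 passes from O5 to O1. C6-O1 drops to a single bond, and O1 is now a hydroxyl oxygen. O9-C6 rises to a double bond, and O9 has C6 as its sole neighbour. All energies are electronic energies in the gas phase; each reaction energy is taken between the separate, relaxed molecules of the two sides; one set of geometries, optimised at B3LYP-D3(BJ)/def2-SVP, serves both levels. For this step the calculation gives a reaction energy of -24.6 kcal/mol at B3LYP-D3(BJ)/def2-SVP and of -23.6 kcal/mol at B3LYP-D3(BJ)/def2-TZVP: a shift of +1.0 kcal/mol. Among the 58 steps counted for this class, the median shift is +0.9 kcal/mol and eight of ten fall between +0.8 kcal/mol and +1.5 kcal/mol; this step, one of those counted, lies inside that span. As to a further step of the class, the class's rule gives that step's reaction energy at B3LYP-D3(BJ)/def2-TZVP as the one at B3LYP-D3(BJ)/def2-SVP plus 0.9 kcal/mol; 0.6 kcal/mol is the margin (how far that span reaches from its median); what the margin covers is the shift's spread among the counted steps, not the error of either level. This step by the rule: -24.6 kcal/mol plus 0.9 kcal/mol comes to -23.7 kcal/mol; at B3LYP-D3(BJ)/def2-TZVP the calculation gives -23.6 kcal/mol; the two values lie 0.1 kcal/mol apart, inside the margin.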